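`CC[N:7]1CCCC1.N#C[CH2:5][Br:8]`

I start with what is drawn. N7 carries an ethyl group and two ring carbons. That ring has five atoms. C5 is a methylene carbon, and it carries the cyano group and Br8. The step is `CC[N:7]1CCCC1.N#C[CH2:5][Br:8]>>CC[N+:7]1([CH2:5]C#N)CCCC1.[Br-:8]`. The step drawn here, read from left to right, is a Menshutkin reaction (an amine with an alkyl halide). N7-C5 forms. C5-Br8 breaks. Both partners are drawn neutral. On the right, N7 bears a positive formal charge and Br8 stands alone as bromide.

I set down the forecast now, ahead of any number. The forecaster thought the ring would leave the lone pair on N7 reasonably exposed. It reasoned that the cyano group next to C5 would lower the energy of the carbon-bromine antibonding orbital. Bromide should leave well in a polar medium. The forecaster concluded that the barrier would be lower than for an unactivated alkyl halide. It reasoned that the electron-poor carbon with its cyano group would let the bromide depart readily. The forecaster expected C5-Br8 to change before N7-C5. The forecaster reasoned that an exothermic step should put the transition state somewhat before the midpoint. It argued that the creation of charge would keep the transition state from being very early. The forecaster concluded that the transition state would be central. The forecaster expected one smooth stage through a single transition state.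

Now I commit to numbers. The level is B3LYP-D3(BJ)/ma-def2-SVP (with p functions on hydrogen) in a conductor-like polarizable continuum model of acetonitrile and the energies are given in electronic energy, unless something else is named; a barrier is counted from the complex of the two partners; the geometries were optimised in that medium too. By bond order is meant the Wiberg bond order in the IAO basis, by charge the IAO charge.

I watch N7, C5 and Br8 on the climb. 27% into the stretch of the path in which the bonds change, the electronic energy at B3LYP-D3(BJ)/ma-def2-SVP (with p functions on hydrogen) in a conductor-like polarizable continuum model of acetonitrile stands at 6.0 kcal/mol above the complex of the two partners; N7-C5 is 2.35 Å long (bond order 0.20), C5-Br8 is 2.28 Å long (0.65).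

Where does the transition state lie? The transition state lies at 36% of the stretch of the path in which the bonds change.

The calculation puts the climb at a 6.7 kcal/mol barrier in electronic energy above the complex of the two partners at B3LYP-D3(BJ)/ma-def2-SVP (with p functions on hydrogen) in a conductor-like polarizable continuum model of acetonitrile. Beside it stands a 13.4 kcal/mol barrier in electronic energy above the complex of the two partners at ωB97M-V/def2-TZVP//B3LYP-D3(BJ)/ma-def2-SVP (with p functions on hydrogen) in a conductor-like polarizable continuum model of acetonitrile. On the height, the blind forecast of 17.0 kcal/mol for the barrier in electronic energy above the complex of the two partners at B3LYP-D3(BJ)/ma-def2-SVP (with p functions on hydrogen) in a conductor-like polarizable continuum model of acetonitrile lies 10.3 kcal/mol over the calculated value. The blind forecast that the transition state would be central does not hold: judged by how far the bond changes have come, the transition state is early. As to the sequence, the forecast that C5-Br8 would change before N7-C5 along the path has the numbers leaning for it: the bond orders on the climb put C5-Br8 ahead, though the lead is not wide enough on every measure for a firm call. For the form of the path, the forecast that the path would run in one stage holds: the path has a single stage.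

I go on toward the product side and read N7-C5 and C5-Br8 once more. 97% into the stretch of the path in which the bonds change, the electronic energy at B3LYP-D3(BJ)/ma-def2-SVP (with p functions on hydrogen) in a conductor-like polarizable continuum model of acetonitrile stands at 19.1 kcal/mol below the complex of the two partners; N7-C5 is 1.63 Å long (bond order 0.86), C5-Br8 is 2.90 Å long (0.05). The point at 97% of that stretch is not the path's end: its energy stands 11.2 kcal/mol above the minimum at the product end of the path. The calculation closes with a reaction energy in electronic energy between the minima at the two ends of the path at B3LYP-D3(BJ)/ma-def2-SVP (with p functions on hydrogen) in a conductor-like polarizable continuum model of acetonitrile that comes to -30.3 kcal/mol.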